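`[OH+]=C([CH:1]=[CH2:9])/[CH:6]=[CH:2]/Cl`

Bonds at stake: C9-C2, C9-C1 and C6-C2, in `[OH+]=C([CH:1]=[CH2:9])/[CH:6]=[CH:2]/Cl>>OC1=[CH:6][C@@H:2](Cl)[CH2:9][CH+:1]1`. As drawn, from left to right, this step is a Nazarov cyclisation. Reactant first, as drawn. It is a divinyl ketone protonated at oxygen, so the formal positive charge stands on the oxygen, which also carries one hydrogen. The central carbon carries that oxygen and two alkenyl arms, and it has no label of its own here. One arm is a plain vinyl group: C1 is attached to the central carbon and carries one hydrogen, and C9 is the methylene end with two hydrogens. The other arm is a chlorovinyl group: C6 is attached to the central carbon and carries one hydrogen, and C2 at the outer end carries one hydrogen and the chlorine. The chlorine and the central carbon are drawn trans across the C6-C2 double bond. C9 and C2 are the two arm ends, and the reactant has no bond between them.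

Now the changes. C9-C2 forms and joins the arm ends, so the open chain closes. C9-C1 drops to a single bond. C6-C2 drops to a single bond. Nothing is marked as breaking, and one molecule gives one molecule, with a single positive charge on each side.

The product is a five-membered carbocycle. In it C2 carries hydrogen, chlorine, C6 and C9, and is a stereocentre as drawn; C9 is a methylene group; C1 carries one hydrogen and the formal positive charge; the oxygen is a neutral hydroxyl group on the central carbon, which is drawn with a double bond to C6.

Both barriers count from the reactant at its lowest located minimum, at B3LYP-D3(BJ)/def2-SVP in the gas phase, with geometries and harmonic frequencies of that level; in this class one molecule passes through the saddle point. The energy that vibrations keep at absolute zero, the zero-point energy, differs between starting point and saddle point: that difference is added. In electronic energy 24.8 kcal/mol, with zero-point energy 24.0 kcal/mol: this reaction's correction comes to -0.8 kcal/mol. 133 reactions of the class are counted: their median correction is -0.8 kcal/mol, and four of five run from -1.0 kcal/mol to -0.5 kcal/mol. Among these reactions a correction of -0.8 kcal/mol brought the electronic barrier to the one with zero-point energy, within a margin of 0.3 kcal/mol, in at least four cases in five. Here: 24.0 kcal/mol with the median correction, 24.0 kcal/mol by the calculation: 0.0 kcal/mol apart, inside the margin.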